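Read the groups off the drawing in `O=[C:1]=[CH:3]Br.CC(C)OC[CH:2]=[O:6]>>CC(C)OC[C@@H:2]1[C@H:3](Br)[C:1](=O)[O:6]1`: a bromine sits on C3, right next to the ketene carbon C1, and a methylene carrying an ether oxygen sits on the aldehyde carbon C2. As drawn, from left to right, this step is a [2+2] cycloaddition of a ketene with a carbonyl compound to a beta-lactone.

The left-hand molecule, `O=[C:1]=[CH:3]Br`, is bromoketene. Its C1 has two double bonds, one to its own oxygen and one to C3, and carries no hydrogen. C3 carries one hydrogen and the bromine. The partner, `CC(C)OC[CH:2]=[O:6]`, is an aldehyde. Its C2 is double-bonded to O6 and carries one hydrogen and the methylene. That methylene leads through the ether oxygen to an isopropyl group, and the ether oxygen stands two bonds away from C2. The bromine, the ether oxygen and the isopropyl group take part in none of the bonds that change.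

Two bonds form between the molecules. C3-C2 joins the bromine-bearing carbon of the ketene to the aldehyde carbon, and C1-O6 joins the central ketene carbon to the aldehyde oxygen. Within the ketene, C3-C1 drops to a single bond. Within the aldehyde, C2-O6 drops to a single bond.

The product, `CC(C)OC[C@H:2]1[O:6][C:1](=O)[C@H:3]1Br`, has a new four-membered ring of three carbons and one oxygen. In that ring, C1 bears O6 and keeps its own oxygen as a carbonyl group. C3 bears its hydrogen and the bromine, and C2 bears its hydrogen and the isopropyl ether side chain. C2 and C3 are now stereocentres, each drawn with a defined configuration.

The geometries come from B3LYP-D3(BJ)/def2-SVP; the barriers, electronic energies in the gas phase, count from the separated molecules. From B3LYP/def2-SVP to B3LYP-D3(BJ)/def2-SVP this step's barrier goes from 26.5 kcal/mol to 18.9 kcal/mol: by -7.6 kcal/mol. The class's own record, 357 steps computed alike: a median move of -5.8 kcal/mol, eight of ten from -7.6 kcal/mol to -4.4 kcal/mol: this step lies at the lower edge of that span. What to allow for on a next step of this class computed alike: 1.8 kcal/mol around the barrier at B3LYP/def2-SVP with the class's median added, as in eight of ten or more of these steps. For this step too the sum came within the allowance: 20.7 kcal/mol, 1.8 kcal/mol from its barrier at B3LYP-D3(BJ)/def2-SVP.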